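The ring of atoms in which the bonds change has five members at the saddle point of `[CH:7]#[N+:9][NH-:8].CO/[CH:6]=[CH:1]/[N+](=O)[O-]>>CO[C@H:6]1[NH:8][N:9]=[CH:7][C@@H:1]1[N+](=O)[O-]`: C7, N9, N8, C6 and C1. The step drawn here, read from left to right, is a 1,3-dipolar cycloaddition of a nitrile imine to an alkene. The nitrile imine `[CH:7]#[N+:9][NH-:8]` is a chain of three heavy atoms, and all three are reacting atoms. C7 stands at one end and bears one hydrogen; a triple bond joins it to N9, the middle atom, which carries a formal positive charge. A single bond joins N9 to N8 at the other end, and N8 bears one hydrogen and a formal negative charge. The alkene `CO/[CH:6]=[CH:1]/[N+](=O)[O-]` supplies the other two reacting atoms, C6 and C1, joined by a double bond. Each of them bears one hydrogen. C6 also carries a methoxy group, attached through its oxygen, and C1 carries a nitro group, attached through its nitrogen; the two groups are drawn on opposite sides of the double bond. Two bonds form between the molecules. C7-C1 forms between the carbon end of the chain and the carbon bearing the nitro group. N8-C6 forms between the nitrogen end of the chain and the carbon bearing the methoxy group. C7-N9 drops to a double bond, and C1-C6 drops to a single bond. The product `CO[C@H:6]1[NH:8][N:9]=[CH:7][C@@H:1]1[N+](=O)[O-]` has a new ring of five atoms, closed by these two new bonds, and it carries no formal charge at N8 or N9. Its C6 and C1 are drawn as stereocentres, each with a defined configuration. Both barriers count from the separated molecules, at B3LYP-D3(BJ)/def2-SVP in the gas phase, with geometries and harmonic frequencies of that level; in this class two molecules meet at the saddle point. The energy that vibrations keep at absolute zero, the zero-point energy, differs between starting point and saddle point: that difference is added. This reaction's barrier: 2.5 kcal/mol in electronic energy, 3.5 kcal/mol with zero-point energy; the correction is +1.0 kcal/mol. 176 reactions counted for the class: a median correction of +1.4 kcal/mol, four in five between +0.8 kcal/mol and +1.6 kcal/mol. What to try on a further reaction of the class: add 1.4 kcal/mol, allow a margin of 0.6 kcal/mol; at least four cases in five stayed inside that. Here: 3.9 kcal/mol by the sum, 3.5 kcal/mol by the calculation: 0.4 kcal/mol apart, inside the margin.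

How often such an estimate holds was counted on some computed cases of the class; for further cases it may hold less often.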